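The bonds to be made and broken are drawn in `C[Si](C)(C)CC[S:7][O:5][CH2:9][C:1]#[CH:4]>>C[Si](C)(C)CC[S@:7]([CH:4]=[C:1]=[CH2:9])=[O:5]`: C4-S7 forms, joining the sulfur to the terminal alkyne carbon, and C9-O5 breaks, parting the oxygen from the methylene carbon. The reactant is a sulfenate ester: S7 carries O5, O5 carries the methylene carbon C9, and C9 stands on the alkyne whose carbons are C1 and C4. C4 bears one hydrogen, C9 bears two hydrogens, and C1 bears none. S7 also bears a two-carbon chain that ends in a trimethylsilyl group. The reacting atoms S7, O5, C9, C1 and C4 form a ring of five atoms at the transition state. In the same step O5-S7 rises to a double bond, which makes S7 the sulfoxide sulfur of the product. C1-C9 rises to a double bond and C4-C1 passes from a triple to a double bond, which leaves an allene across C4, C1 and C9, with S7 on C4 and C9 as a methylene end.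

This reaction's class has a card (a summary in numbers, counted over reactions of one class), which rests on 38 reactions of our own computing; each is, as drawn, a [2,3]-sigmatropic rearrangement of a propargylic sulfenate to an allenyl sulfoxide; all of them start from a prop-2-ynyl sulfenate whose sulfur stands on a CH2 group. The level is ωB97M-V/def2-TZVP//B3LYP-D3(BJ)/def2-SVP in the gas phase, the energies are electronic, and a barrier counts from the minimum at the reactant end of the path. The card's median barrier is 23.1 kcal/mol, and eight of ten of its barriers lie between 22.3 kcal/mol and 24.0 kcal/mol. As an estimate for a member left out, the median of the others has a mean absolute error of 0.5 kcal/mol; for 100% of the members it lies within two kcal/mol. The other members' median gives this reaction 23.2 kcal/mol. 22.9 kcal/mol is the barrier from this reaction's own calculation. That lies inside the span of the card's middle eight tenths. The estimate is 0.3 kcal/mol too high; this miss is smaller than the card's mean error, 0.5 kcal/mol. At the saddle point, C4-S7 measures 2.27 Å to 2.37 Å in eight of ten of the card's reactions, 2.32 Å by the card's estimate and 2.29 Å in the calculation; C9-O5 measures 1.83 Å to 1.94 Å in eight of ten of the card's reactions, 1.87 Å by the card's estimate and 1.84 Å in the calculation.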